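What changes between the atoms of this step, and how far apart do two calculations on the same geometries place its barrier? In `N/[C:1](O)=[C:2](\N)C[C:4](O)=[O:6]>>N[C@:1]1(O)[O:6][C@@:4]2(O)C[C@:2]21N`, C1 carries an amino group and a hydroxyl group, C2 carries an amino group, and a methylene group joins C2 to C4, the carbon of a carboxylic acid, which carries a hydroxyl group and the doubly bonded O6. A class here gathers steps in which the same bonds change; in this step a carbon-carbon bond forms, a carbon-oxygen bond forms, a carbon-carbon double bond becomes a single bond and a carbon-oxygen double bond becomes a single bond; its fellow members are steps that start from one molecule, from a public data set, recomputed here. For the class it counts which bonds change and which of them share an atom, nothing else in the molecule; no member has more than 9 non-hydrogen atoms. The reactant is one open-chain molecule, a carboxylic acid with a carbon-carbon double bond in its chain. C1, C2, the methylene carbon, C4 and O6 are linked in that order, with C1 and O6 as the two ends. Two bonds form: C4-C2 across the methylene carbon, and C1-O6 between the two ends. C1-C2 drops to a single bond, and C4-O6 drops to a single bond. At the saddle point C1, C2, C4 and O6 form a ring of four atoms. The product is a bicycle: a four-membered ring of C1, O6, C4 and C2 and a three-membered ring of C2, C4 and the methylene carbon share the new C4-C2 bond. C1 now bears an amino group, a hydroxyl group and the ring oxygen O6, C4 bears a hydroxyl group and O6, and C2 bears an amino group. Barriers from the minimum at the reactant end of the path, in electronic energy, in the gas phase, on geometries optimised at B3LYP-D3(BJ)/def2-SVP. 60.0 kcal/mol at B3LYP-D3(BJ)/def2-SVP, 56.7 kcal/mol at ωB97M-V/def2-TZVP: this step's barrier moves by -3.3 kcal/mol between the two. Its class, 118 steps computed alike, has a median of -2.7 kcal/mol for that change, with eight of ten from -4.7 kcal/mol to -1.2 kcal/mol: this step lies inside that span. What carries over to a next step computed alike is the barrier at B3LYP-D3(BJ)/def2-SVP plus the class's median, with an allowance of 2.0 kcal/mol, as an estimate of the barrier at ωB97M-V/def2-TZVP: it held in eight of ten or more of these steps. With nothing added this step's barriers at B3LYP-D3(BJ)/def2-SVP and at ωB97M-V/def2-TZVP lie 3.3 kcal/mol apart; with the median added the sum reads 57.3 kcal/mol and misses by 0.6 kcal/mol: within the allowance. The 118 steps counted include this step.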